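`CC(C)[C:5]1=[C:1](C)[CH2:6][N:8]=[N:9][CH2:2]1`

Take the ring carbons that carry something beyond hydrogen. C5 bears an isopropyl group, and C1, joined to it by the carbon-carbon double bond, bears a methyl group. Each of these two carbons has a methylene carbon next to it: C2 stands beside C5, and C6 stands beside C1. What do the methylene carbons hold on their other side? Nitrogen: C2 is bonded to N9, C6 is bonded to N8, and N9 and N8 are joined by a double bond and carry no substituent. So you have a six-membered ring of four carbons and two nitrogens, with no formal charge on any atom. Written out with its labels, the step is `CC(C)[C:5]1=[C:1](C)[CH2:6][N:8]=[N:9][CH2:2]1>>CC(C)[C:5]([C:1](C)=[CH2:6])=[CH2:2].[N:9]#[N:8]`. As drawn, from left to right, this step is a retro-Diels-Alder loss of dinitrogen from a 3,6-dihydropyridazine to a diene. Which bonds break? Two of them, both between carbon and nitrogen: C2-N9 breaks and C6-N8 breaks. That takes both nitrogens out of the ring, and they leave as one molecule. What becomes of the link between them? The two atoms stay bonded, and N8-N9 rises to a triple bond. Now look at the four carbons that remain. C2-C5 rises to a double bond. C1-C6 rises to a double bond. C5-C1 drops to a single bond. You will see that each of the six ring atoms has a bond that changes. The isopropyl group stays on C5, the methyl group stays on C1, and no hydrogen changes place. What stands on the right, then? An open chain whose two new double bonds end in the methylene carbons, and beside it a molecule of dinitrogen. Counted from the reactant at its lowest located minimum; in this class one molecule passes through the saddle point; all at B3LYP-D3(BJ)/def2-SVP, geometries and harmonic frequencies too, as an ideal gas at 298.15 K and 1 atm. From electronic to Gibbs free energy a barrier adds three changes: zero-point energy, thermal enthalpy, and entropy times minus the temperature. In electronic energy 12.1 kcal/mol, in free energy 10.2 kcal/mol: this reaction's correction comes to -1.9 kcal/mol. By itself the entropy term is -0.2 kcal/mol: on one molecule's way to the saddle point, translation and nearly all rotation stay as they were. In the 337 reactions counted for this class the median correction is -1.9 kcal/mol, four in five from -2.3 kcal/mol to -1.3 kcal/mol; here it lies inside that range. For a further reaction of the class: its electronic barrier less 1.9 kcal/mol, margin 0.6 kcal/mol: enough in at least four of five counted reactions. Here: 10.2 kcal/mol with the median correction, 10.2 kcal/mol by the calculation: 0.0 kcal/mol apart, inside the margin.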